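`C[C:2]#[N+:3][CH2-:6].CCOC(=O)[CH:1]=[C:8](C)C`

Two bonds to make, C2-C1 and C6-C8, and none drawn as breaking, in this reaction: `C[C:2]#[N+:3][CH2-:6].CCOC(=O)[CH:1]=[C:8](C)C>>CCOC(=O)[C@@H:1]1[C:2](C)=[N:3][CH2:6][C:8]1(C)C`. As drawn, from left to right, this step is a 1,3-dipolar cycloaddition of a nitrile ylide to an alkene.

Reading the left side. In `C[C:2]#[N+:3][CH2-:6]` C2 carries a methyl group and is triple-bonded to N3, which has the formal positive charge. N3 is joined to C6, a methylene end with the formal negative charge. The two formal charges sit on neighbouring atoms, so the molecule is neutral overall. In `CCOC(=O)[CH:1]=[C:8](C)C` C1 bears the ester group and one hydrogen, C8 bears two methyl groups, and C1 and C8 share the double bond.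

Now the right side, `CCOC(=O)[C@@H:1]1[C:2](C)=[N:3][CH2:6][C:8]1(C)C`. This is a five-membered ring holding one nitrogen, and no formal charges are left. The ring runs C1, C2, N3, C6, C8 and back to C1. So C6 ends up bonded to C8, and C2 to C1. C1-C8 drops to a single bond. C2 and N3 are left joined by a double bond. C1 keeps the ester group and its hydrogen, C8 keeps both methyl groups, and C2 keeps its methyl group.

Conventions for these notes: the level is B3LYP-D3(BJ)/def2-SVP in the gas phase and the energies are given in electronic energy, unless something else is named; a barrier is counted from the complex of the two partners. Also, charges are IAO charges and bond orders are Wiberg bond orders in the IAO basis.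

Here are C2-C1 and C6-C8 on the climb: at 26% of the stretch of the path in which the bonds change the electronic energy at B3LYP-D3(BJ)/def2-SVP in the gas phase is 9.3 kcal/mol above the complex of the two partners, with C2-C1 at 2.59 Å (bond order 0.10), C6-C8 at 2.59 Å (0.16).

Where does the transition state lie? The transition state lies at 36% of the stretch of the path in which the bonds change. Its shape is s-cis: the oxygen of the non-reacting carbonyl group on C1 stands on the same side of its bond to C1 as the double bond C1-C8.

How high is that saddle point? The calculation gives a barrier of 10.0 kcal/mol at B3LYP-D3(BJ)/def2-SVP in the gas phase, in electronic energy, above the complex of the two partners. Beside it stands a barrier of 11.4 kcal/mol at ωB97M-V/def2-TZVP//B3LYP-D3(BJ)/def2-SVP in the gas phase, in electronic energy, above the complex of the two partners.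

How far have the two forming bonds come at the transition state? Early or late is judged here by the bond orders: on average the two forming bonds have come 22% of their way at the transition state (early under 40%, late over 60%), which makes it early; the place on the way, in per cent of the stretch, is a second measure. The path has a single stage.

Then C2-C1 and C6-C8 once more: at 74% of the stretch of the path in which the bonds change the electronic energy at B3LYP-D3(BJ)/def2-SVP in the gas phase is 13.8 kcal/mol below the complex of the two partners, with C2-C1 at 2.10 Å (bond order 0.62), C6-C8 at 1.82 Å (0.82).

The path goes on beyond the point at 74% of that stretch: the energy there is still 43.5 kcal/mol above the minimum at the product end of the path. The step comes out with a -57.3 kcal/mol reaction energy at B3LYP-D3(BJ)/def2-SVP in the gas phase, in electronic energy, between the minima at the two ends of the path. With the geometries unchanged, a better level, ωB97M-V/def2-TZVP, gives this step a reaction energy of -67.4 kcal/mol.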